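In `CO/[CH:3]=[CH:6]/[CH:1]=[CH:8]/C.FC(F)[CH:2]=[O:5]>>CO[C@H:3]1[CH:6]=[CH:1][C@@H:8](C)[O:5][C@H:2]1C(F)F`, a methoxy group sits on C3 and a methyl group on C8, the two ends of the carbon chain C3, C6, C1 and C8, while a difluoromethyl group sits on the carbonyl carbon C2, which is bonded to O5.

As drawn, from left to right, this step is a hetero-Diels-Alder reaction of a diene with a heterodienophile.

C3-C2 and C8-O5 form in the same step, closing a six-membered ring that contains O5. C6-C1 rises to a double bond. C3-C6 drops to a single bond, C1-C8 drops to a single bond and C2-O5 drops to a single bond. The ring of six reacting atoms at the transition state is endo, with the difluoromethyl group as the reference group.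

From these structures one would expect the methoxy group to raise the occupied orbital of the diene. The difluoromethyl group should lower the empty orbital of the aldehyde. A small gap should then make the addition relatively easy for a carbonyl partner. The forecaster reasoned that the pairing of C3 with C2 was the less natural one. It argued that C8 was the more nucleophilic end and that C2 was the electrophilic site of the aldehyde. Joining the carbon that bears the methoxy group to C2 should be a mismatch and should add to the barrier. The forecaster reasoned that a strong carbon-oxygen pi bond was spent and that the conjugation of the methoxy group with the diene was lost. The reaction should therefore run clearly downhill with a moderate driving force.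

How high is the climb? What follows is electronic energy at ωB97M-V/def2-TZVP on geometries from B3LYP-D3(BJ)/def2-SVP in the gas phase, with each barrier counted from the separated molecules, wherever nothing else is named. The step carries a 20.5 kcal/mol barrier above the separated molecules, in electronic energy at ωB97M-V/def2-TZVP//B3LYP-D3(BJ)/def2-SVP in the gas phase. The blind forecast of 21.0 kcal/mol for the barrier in electronic energy above the separated molecules at ωB97M-V/def2-TZVP//B3LYP-D3(BJ)/def2-SVP in the gas phase proved 0.5 kcal/mol too high, which counts as a hit.

For two partners, the count can start from the separated molecules or from the complex that they form. The complex as zero gives a 21.4 kcal/mol barrier above the complex of the two partners, in electronic energy at ωB97M-V/def2-TZVP//B3LYP-D3(BJ)/def2-SVP in the gas phase. Counted from the complex of the two partners the barrier in electronic energy at B3LYP-D3(BJ)/def2-SVP in the gas phase is 4.5 kcal/mol higher than counted from the separated molecules. Keep basis-set superposition in mind: with a double-zeta basis, partners that sit close use each other's basis functions, so the complex and the saddle point both come out a few kcal/mol too low relative to the separated molecules.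

The structures can also stay fixed while the level of theory changes. The barrier in electronic energy above the separated molecules in the gas phase, always with the saddle point and the minima on both sides as optimised at B3LYP-D3(BJ)/def2-SVP, comes to 13.4 kcal/mol at B3LYP-D3(BJ)/def2-SVP, 17.9 kcal/mol at M06-2X/6-311+G(d,p), 11.8 kcal/mol at PBE0-D3(BJ)/def2-SVP, 16.9 kcal/mol at PBE0-D3(BJ)/def2-TZVP and 20.5 kcal/mol at ωB97M-V/def2-TZVP. Each of three levels can then be read against the one that supplied the geometries. In electronic energy in the gas phase, the change from B3LYP-D3(BJ)/def2-SVP to M06-2X/6-311+G(d,p)//B3LYP-D3(BJ)/def2-SVP raises the barrier, counted from the separated molecules, by 4.5 kcal/mol. Next, in electronic energy in the gas phase, the change from B3LYP-D3(BJ)/def2-SVP to PBE0-D3(BJ)/def2-SVP//B3LYP-D3(BJ)/def2-SVP lowers the barrier, counted from the separated molecules, by 1.6 kcal/mol. Last, in electronic energy in the gas phase, the change from B3LYP-D3(BJ)/def2-SVP to PBE0-D3(BJ)/def2-TZVP//B3LYP-D3(BJ)/def2-SVP raises the barrier, counted from the separated molecules, by 3.5 kcal/mol.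

The step has a reaction energy of -20.1 kcal/mol between the minima at the two ends of the path, in electronic energy at ωB97M-V/def2-TZVP//B3LYP-D3(BJ)/def2-SVP in the gas phase. Its path also carries a reaction energy of -17.4 kcal/mol between the minima at the two ends of the path, in electronic energy at B3LYP-D3(BJ)/def2-SVP in the gas phase. The two sides show a reaction energy of -29.9 kcal/mol between the separate, relaxed molecules of the two sides, in electronic energy at ωB97M-V/def2-TZVP//B3LYP-D3(BJ)/def2-SVP in the gas phase. The blind forecast of -23.0 kcal/mol for the reaction energy in electronic energy between the separate, relaxed molecules of the two sides at ωB97M-V/def2-TZVP//B3LYP-D3(BJ)/def2-SVP in the gas phase proved 6.9 kcal/mol too high.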